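`O=[N+]([O-])c1ccc([C:2]#[N+:6][N-:3][CH:8]=[CH2:4])cc1`

The reaction as drawn, with a para-nitrophenyl group on C2 and a vinyl group on N3, is `O=[N+]([O-])c1ccc([C:2]#[N+:6][N-:3][CH:8]=[CH2:4])cc1>>O=[N+]([O-])c1ccc([C:2]2=[N:6][N:3]=[CH:8][CH2:4]2)cc1`. As drawn, from left to right, this step is a 1,5-electrocyclisation of an N-vinyl nitrile imine.

Which atoms make up the reacting chain? Five atoms stand in a row: C2, N6, N3, C8 and C4. C2 carries the aryl ring and no hydrogen, and its other neighbour is N6, joined to it by a triple bond. N6 bears a formal positive charge and N3 a formal negative charge, and a single bond links the two. N3 has no hydrogen and carries the vinyl group. In that group C8 has one hydrogen and is joined by a double bond to C4, a methylene end. The nitro group stands para on the aryl ring, outside the chain.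

Which bond is new? One bond forms, C2-C4, joining the two ends of the chain. No bond breaks.

Which of the existing bonds change as drawn? N3-C8 rises to a double bond. C8-C4 drops to a single bond. C2-N6 is drawn triple on the left and double on the right. N3-N6 is drawn single on both sides.

What stands at the end of the step? The product, `O=[N+]([O-])c1ccc([C:2]2=[N:6][N:3]=[CH:8][CH2:4]2)cc1`, has a five-membered ring of three carbons and two nitrogens. The formal charges on N3 and N6 are gone. C2 is now a ring atom bearing the aryl group, and C4 is a ring methylene between C2 and C8.

Counted from the reactant at its lowest located minimum: electronic energies, gas phase, geometries from B3LYP-D3(BJ)/def2-SVP throughout. 18.9 kcal/mol at M06-2X/def2-TZVP, 13.8 kcal/mol at ωB97M-V/def2-TZVP: this step's barrier moves by -5.1 kcal/mol between the two. Of its class 52 steps are computed alike: for them that move has a median of -4.8 kcal/mol, and eight of ten lie between -5.1 kcal/mol and -3.7 kcal/mol: this step lies at the lower edge of that span. Add the class's median to a barrier at M06-2X/def2-TZVP: in eight of ten or more of these steps the sum lay within 1.1 kcal/mol of the barrier at ωB97M-V/def2-TZVP; on a next step of the class allow for as much. For this step the sum is 14.1 kcal/mol and the barrier at ωB97M-V/def2-TZVP 13.8 kcal/mol: 0.3 kcal/mol apart, within the allowance; taken as it is, the barrier at M06-2X/def2-TZVP misses that at ωB97M-V/def2-TZVP by 5.1 kcal/mol; this step is itself among the 52 steps counted.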